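In `F[B-:5](F)([CH2:2][CH:9]=[CH2:7])[N+:8](C1OCCO1)=[CH2:6]>>F[B:5](F)[N:8](C1OCCO1)[CH2:6][CH2:7][CH:9]=[CH2:2]` you have one bond to make, C7-C6, and one to break, C2-B5.

The step drawn here, read from left to right, is a transfer of the allyl group from boron to the imine carbon within the adduct of an allylborane with an imine, over a ring of six, giving an aminoborane.

What stands on the left? One molecule with two formal charges, negative on B5 and positive on N8. B5 holds the allyl group through C2, and it is bonded to N8. The allyl group has its double bond between C9 and C7, with C7 as its methylene end. The imine part of the adduct is the double bond N8-C6, and C6 is a methylene end too. What else sits at these atoms? B5 carries two fluorines, and N8 carries a dioxolane ring, attached through the ring carbon between its two oxygens.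

What stands on the right? Again one molecule, now with no formal charge on any atom. The new bond C7-C6 links the former allyl chain to the former imine carbon, and the chain now runs from N8 through C6, C7 and C9 to C2. What becomes of the double bonds? N8-C6 drops to a single bond, C7-C9 drops to a single bond, and C9-C2 rises to a double bond. With C2-B5 gone, C2 is the methylene end of a terminal alkene, and B5 has three neighbours, as does N8.

In this class one molecule becomes another; both reaction energies are differences between the reactant and the product, each at its lowest located minimum, product side less reactant side; the level is B3LYP-D3(BJ)/def2-SVP in the gas phase, for geometries and harmonic frequencies too. A correction of +1.8 kcal/mol leads from this step's reaction energy of -27.1 kcal/mol in electronic energy to -25.3 kcal/mol with zero-point energy. Every vibration keeps some energy even at absolute zero, its zero-point energy; the number of molecules stays the same, so no free motion is traded for vibration: the correction comes from vibrations that have grown stiffer or softer. For the 14,077 computed steps of whatever class in which one molecule becomes another, the largest with 26 non-hydrogen atoms, the corrections have their median at 0.0 kcal/mol; -0.9 kcal/mol to +1.8 kcal/mol holds four in five; where no class is known, nothing is added to the electronic reaction energy; keep a margin of 1.8 kcal/mol. Among 42 counted steps of this class the median correction is +1.8 kcal/mol; +1.4 kcal/mol to +2.2 kcal/mol holds four in five; the step told here stands inside that range. On a further step of the class the estimate of the reaction energy with zero-point energy is its electronic reaction energy plus 1.8 kcal/mol, give or take 0.4 kcal/mol (how far that range reaches from its median); such a margin covers the correction alone and says nothing of how accurate either reaction energy is. Here the rule by the count of molecules leaves -27.1 kcal/mol as it stands, and the calculation gives -25.3 kcal/mol: a gap of 1.8 kcal/mol, inside that rule's margin of 1.8 kcal/mol. The class's rule on this step: -27.1 kcal/mol plus 1.8 kcal/mol gives -25.3 kcal/mol, which is the computed value to the tenth; of the two the class's rule lands nearer.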